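Question: what does exchanging the trifluoromethyl group on silicon for a phenyl group do to the shift of silicon from nitrogen to oxygen in a silyl amide?

The two reactants are drawn as `C[C:1](=[O:3])[N:8](C)[SiH2:6]C(F)(F)F` and `C[C:1](=[O:3])[N:8](C)[SiH2:6]c1ccccc1`. In each, C1 carries a methyl group, a double bond to O3 and a single bond to N8. N8 carries a methyl group and Si6, and Si6 carries two hydrogens and the group that varies. That group is attached through a carbon atom in both reactants: in one this carbon bears three fluorine atoms, in the other it belongs to a benzene ring of six carbons. With labels, the trifluoromethyl reaction reads `C[C:1](=[O:3])[N:8](C)[SiH2:6]C(F)(F)F>>C/[C:1]([O:3][SiH2:6]C(F)(F)F)=[N:8]\C`, and the phenyl reaction has the same reacting atoms. Si6-O3 forms and Si6-N8 breaks, while N8-C1 rises to a double bond and C1-O3 drops to a single bond. The varied group therefore sits directly on the atom that loses one bond and gains another.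

Two things are open. How high is the barrier in each member, and what does each transition state look like?

For the energies, barriers are counted from the reactant at its lowest located minimum; unless something else is named they are given in electronic energy, in the gas phase, at ωB97M-V/def2-TZVP//B3LYP-D3(BJ)/def2-SVP. On the barrier itself, from the trifluoromethyl member to the phenyl member the barrier in electronic energy above the reactant at its lowest located minimum at ωB97M-V/def2-TZVP//B3LYP-D3(BJ)/def2-SVP in the gas phase goes up by 5.3 kcal/mol, from 6.7 kcal/mol to 12.0 kcal/mol.

Now the transition states. The bond orders are of Wiberg's kind, in the IAO basis, at B3LYP-D3(BJ)/def2-SVP. The varied group stands on Si6. The forming bond at that atom is Si6-O3, and here the share of its change in bond order that Si6-O3 has made at the transition state of the phenyl member, 62%, is smaller than that at the transition state of the trifluoromethyl member, 68%. The breaking bond at the same atom is Si6-N8, and for this one the share of its change in bond order that Si6-N8 has made at the transition state of the trifluoromethyl member, 55%, is larger than that at the transition state of the phenyl member, 48%. Counting the pair, the mean share of their change in bond order that the two forming and breaking bonds have made at the transition state of the phenyl member, 55%, is smaller than that at the transition state of the trifluoromethyl member, 61%.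

Where does each saddle point stand on its path? The transition state of the trifluoromethyl member is late, and the transition state of the phenyl member is central.

How evenly do the two bonds at silicon change? The synchronicity at the transition state of the trifluoromethyl member, 0.90, and that at the transition state of the phenyl member, 0.87, are about the same.

Where does the step end? The reaction energy in electronic energy between the separate, relaxed molecules of the two sides at ωB97M-V/def2-TZVP//B3LYP-D3(BJ)/def2-SVP in the gas phase for the trifluoromethyl member, 4.3 kcal/mol, and that for the phenyl member, 4.0 kcal/mol, are about the same.

The two barriers also stand side by side at a second level, where the barrier in electronic energy above the reactant at its lowest located minimum at B3LYP-D3(BJ)/def2-SVP in the gas phase for the phenyl member, 14.3 kcal/mol, is higher than that for the trifluoromethyl member, 9.1 kcal/mol.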